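A: Start with the groups around the reacting atoms in `CC(C)[C@H:9](CC#N)[C:1](=O)[CH:5]=[N+:7]=[N-:3]>>CC(C)[C@H:9](CC#N)[CH:5]=[C:1]=O.[N:7]#[N:3]`. C1 is the carbonyl carbon of a ketone, and it stands between C9 and C5.

B: What sits on those two neighbours?

A: C9 is a stereocentre with a hydrogen, an isopropyl group and a cyanomethyl group. C5 carries one hydrogen and the diazo unit: N7 is bound to C5 and bears the formal plus charge, and N3 is the terminal nitrogen with the formal minus charge.

B: Does the cyano group take part?

A: The cyano group stands on a methylene carbon attached to C9, and none of its bonds changes in this step. The same goes for the isopropyl group.

B: Then read the product side. What has to happen at C5?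

A: The products are `CC(C)[C@@H:9]([CH:5]=[C:1]=O)CC#N` and `[N:7]#[N:3]`. The nitrogen product is dinitrogen, so C5-N7 breaks. In the ketene, C9 is bound to C5, so C9-C5 forms and C9-C1 breaks.

B: So C9 passes from C1 to the neighbouring carbon, and its three groups go with it?

A: Yes, and C5 keeps its hydrogen. C1-C5 rises to a double bond. C1 keeps its oxygen and becomes the carbon of the ketene that is doubly bound to both C5 and oxygen. N7-N3, drawn double in the reactant, is the triple bond of dinitrogen in the product.

B: That makes two bonds that break and one that forms, with two more changing order, all in the same step. How high is its saddle point?

A: Each number in a solvent rests on single points at the gas-phase geometries, in electronic energy at B3LYP-D3(BJ)/def2-SVP, and is set against the gas phase; the barrier is counted from the minimum at the reactant end of the path; up to 0.5 kcal/mol counts as about the same. In the calculation, this step has a barrier of 42.7 kcal/mol in the gas phase.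

B: The conductor-like model lowers the barrier by 0.1 kcal/mol in acetonitrile and lowers it by 0.1 kcal/mol in toluene: both count as about the same as in the gas phase.

A: SMD raises the barrier by 0.5 kcal/mol in acetonitrile and raises it by 0.9 kcal/mol in toluene: the first counts as about the same as in the gas phase.

B: Between the conductor-like model and SMD the barrier differs most for toluene: by 1.0 kcal/mol, SMD's being the higher.

A: By charge is meant the IAO charge.

B: The labelled atoms are C1, C5 and C9 of the carbon chain and N7 and N3 of the diazo unit: C9-C5 forms, C9-C1 and C5-N7 break, C1-C5 rises to a double bond, and N7-N3 becomes the triple bond of dinitrogen.

A: At the transition state the labelled atoms bear 0.33 e less charge, signs aside, than at the reactant end of the path. Take 100 steps computed alike whose labelled atoms bear over 0.10 e less charge, signs aside, at the transition state: acetonitrile in the conductor-like model lowers the barrier in 31 of them, leaves it about the same in 36 and raises it in 33; this step is among the 36 with about the same barrier; in SMD acetonitrile leaves this step's barrier about the same. On the same geometries the more reliable ωB97M-V/def2-TZVP gives this step a gas-phase barrier of 33.0 kcal/mol.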